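The propyl member is drawn as `CCC[C@H:7]1[CH2:2][C:9](=O)[O:1]1>>CCC[CH:7]=[CH2:2].O=[C:9]=[O:1]`, and the 4-cyanophenyl member as `N#Cc1ccc([C@@H:7]2[CH2:2][C:9](=O)[O:1]2)cc1>>N#Cc1ccc([CH:7]=[CH2:2])cc1.O=[C:9]=[O:1]`.

Each of the two reactions drawn here, read from left to right, is a loss of carbon dioxide from a beta-lactone ([2+2] cycloreversion to an alkene).

The single change between the two structures is the group on C7: a straight propyl chain in the propyl member, a para-substituted benzene ring in the 4-cyanophenyl member. Each reactant is a cyclic ester whose four-membered ring holds three carbons and one oxygen. Within that ring, C9 is the carbonyl carbon, bonded to the ring oxygen O1 and to the methylene carbon C2. C7 closes the ring through its bonds to C2 and O1, and it carries one hydrogen beside the varied group. In both reactions two bonds break, C2-C9 and C7-O1. C2-C7 rises to a double bond, and O1-C9 rises to a double bond. The varied group is attached directly to C7, a ring atom that loses its bond to O1. In the 4-cyanophenyl member, the cyano group stands on the ring carbon opposite the one bonded to C7. The products are carbon dioxide, which contains C9 and O1, and an alkene with a terminal methylene at C2, its C7 still bearing the propyl chain or the 4-cyanophenyl ring.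

No structure is optimised anew for either level: the geometries are those of B3LYP-D3(BJ)/def2-SVP; the numbers compared are electronic energies in the gas phase; two barriers that lie 1.0 kcal/mol or less apart count as too close to call; both members' barriers are counted from the reactant at its lowest located minimum.

For the propyl member the barrier at B3LYP-D3(BJ)/def2-SVP is 36.0 kcal/mol, for the 4-cyanophenyl member it is 34.0 kcal/mol; the gap is 2.0 kcal/mol, and the lower barrier is the 4-cyanophenyl member's.

The propyl member comes to a barrier of 40.5 kcal/mol at ωB97M-V/def2-TZVP, the 4-cyanophenyl member to one of 41.2 kcal/mol; at 0.7 kcal/mol apart the two are too close to call.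

Set against B3LYP-D3(BJ)/def2-SVP, ωB97M-V/def2-TZVP moves the propyl member's barrier by +4.5 kcal/mol and the 4-cyanophenyl member's by +7.2 kcal/mol; taken as the 4-cyanophenyl member's barrier less the propyl member's, the gap is -2.0 kcal/mol at B3LYP-D3(BJ)/def2-SVP and +0.7 kcal/mol at ωB97M-V/def2-TZVP, a move of 2.7 kcal/mol.

Taking the counted pairs of the class together, 196 pairs of 106 reactions, the same change of level moves a barrier by 6.1 kcal/mol in the median and a pair's gap by 0.8 kcal/mol, sizes without sign; eight of ten gaps move by 2.0 kcal/mol or less; the order that is called at B3LYP-D3(BJ)/def2-SVP, in 151 pairs, stands at ωB97M-V/def2-TZVP in 119, is turned round in 4 and is too close to call in 28; this pair is among those counted.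

As for a further pair of this class, carry the gap over from B3LYP-D3(BJ)/def2-SVP to ωB97M-V/def2-TZVP unchanged and allow 2.0 kcal/mol, which covers eight cases of ten; the barriers themselves move at least twice as far: 6.1 kcal/mol in the median against 0.8 kcal/mol; these numbers leave aside how near either level comes to the truth.

The gap of this pair moves by 2.7 kcal/mol, which lies beyond the 2.0 kcal/mol of eight in ten; the pair's order, called at B3LYP-D3(BJ)/def2-SVP, comes too close to call at ωB97M-V/def2-TZVP.

How often such an estimate holds was counted on some computed cases of the class; for further cases it may hold less often.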